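`F[B-:2](F)([CH2:7][CH:8]=[CH2:9])[N+:5](Cc1ccncc1)=[CH2:3]`

The bond to make is C9-C3 and the bond to break is C7-B2, as this drawing has them: `F[B-:2](F)([CH2:7][CH:8]=[CH2:9])[N+:5](Cc1ccncc1)=[CH2:3]>>F[B:2](F)[N:5](Cc1ccncc1)[CH2:3][CH2:9][CH:8]=[CH2:7]`. The step drawn here, read from left to right, is a transfer of the allyl group from boron to the imine carbon within the adduct of an allylborane with an imine, over a ring of six, giving an aminoborane. On the left stands a single molecule. Boron B2 carries two fluorines and the allyl group, held through its methylene end C7, and it is also bonded to N5. As drawn, B2 bears a negative formal charge and N5 a positive one. N5 is double-bonded to C3, a plain methylene carbon with two hydrogens and no other group. N5 also carries a methylene link to a pyridine ring, attached at the ring carbon opposite the ring nitrogen. In the allyl group the double bond lies between C8 and C9, and C9 is the outer methylene end. On the right stands a single molecule again, with no formal charges. C9-C3 forms, joining the outer end of the allyl group to the imine carbon. C7-B2 breaks, and B2 carries no formal charge. N5-C3 drops to a single bond, and N5 carries no formal charge. C9-C8 drops to a single bond. C8-C7 rises to a double bond, with C7 now the outer methylene end. C3, C9, C8 and C7 make an unbranched chain of four carbons on N5, ending in that double bond. Throughout this class one molecule becomes another; the level is B3LYP-D3(BJ)/def2-SVP in the gas phase, for geometries and harmonic frequencies too; both reaction energies are differences between the reactant and the product, each at its lowest located minimum, product side less reactant side. A correction of +1.9 kcal/mol leads from this step's reaction energy of -25.4 kcal/mol in electronic energy to -23.5 kcal/mol with zero-point energy. Zero-point energy is what vibrations hold even at absolute zero, and the correction is its change from the reactant side to the product side; the number of molecules stays the same, so no free motion is traded for vibration: the correction comes from vibrations that have grown stiffer or softer. Over all 17,607 computed steps in which one molecule becomes another, whatever their class, none larger than 26 non-hydrogen atoms, the corrections have their median at 0.0 kcal/mol; -0.9 kcal/mol to +1.9 kcal/mol holds four in five; so the rule by the count of molecules reads, for a step of no known class: its electronic reaction energy unchanged, with 1.9 kcal/mol as the margin. Taken by itself, this class has 192 counted steps with a median correction of +1.8 kcal/mol, and +1.5 kcal/mol to +2.1 kcal/mol holds four in five; the step told here stands inside that range. The reaction energy with zero-point energy of a further step of this class is estimated as its electronic reaction energy plus 1.8 kcal/mol, the margin being 0.3 kcal/mol (how far that range reaches from its median: at least four in five of the counted steps stay within that margin); the margins told here describe the correction's spread, not the reaction energy's accuracy. This step by the count of molecules: -25.4 kcal/mol unchanged, against -23.5 kcal/mol from the calculation, a gap of 1.9 kcal/mol, inside the count's margin of 1.9 kcal/mol. The class's rule yields -25.4 kcal/mol plus 1.8 kcal/mol, that is -23.6 kcal/mol, and leaves 0.1 kcal/mol to the computed -23.5 kcal/mol: inside the class's margin of 0.3 kcal/mol; here the class's rule comes nearer.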